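`c1ccc([C:9](=[CH:6]/[CH:10]=[CH2:11])/[CH:2]=[CH:3]\[CH3:8])cc1`

Let us begin with what the drawing gives us. On the board we have `C=C/C=C(\C=C/C)c1ccccc1`, a triene with a phenyl group on C9. C9 carries two arms. One arm holds C2, C3 and the methyl carbon C8, with a double bond between C2 and C3. H8 is one of the hydrogens of that methyl group. The other arm starts at C6, which is joined to C9 by a double bond, and C6 carries a vinyl group made of C10 and C11. The phenyl group therefore sits on the central carbon of the chain, and both of the bonds to C9 within that chain appear among the changes on each path.

Both paths take H8 off C8, and they part at the carbon where H8 lands. Let us write out the one-seven hydrogen shift to EZ-alkenes: `c1ccc([C:9](=[CH:6]/[CH:10]=[CH2:11])/[CH:2]=[CH:3]\[CH3:8])cc1>>c1ccc([C:9](/[CH:6]=[CH:10]\[CH3:11])=[CH:2]/[CH:3]=[CH2:8])cc1`. Here H8-C11 forms and H8-C8 breaks. C8-C3, C2-C9 and C6-C10 each rise to a double bond, while C3-C2, C9-C6 and C10-C11 each drop to a single bond. Now the one-five hydrogen shift to E-alkene: `C=C/[CH:6]=[C:9](c1ccccc1)\[CH:2]=[CH:3]/[CH3:8]>>C=C[CH2:6]/[C:9](c1ccccc1)=[CH:2]\[CH:3]=[CH2:8]`. Here H8-C6 forms and H8-C8 breaks. C8-C3 and C2-C9 each rise to a double bond, while C3-C2 and C9-C6 each drop to a single bond. The vinyl group stays as drawn, now on a saturated C6, and we arrive at `C=C/C=C(\CC=C)c1ccccc1`.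

What would one expect from these structures alone? The forecaster reasoned that the one-five shift would force H8 through a tight passage between C8 and C6. It reasoned that this path would also part the vinyl group at C6 from the remaining diene, and that C9 would lose some of its conjugation at the saddle point. The forecaster pictured the one-seven shift as a loose helix. It assumed that the Z arm would already hold the methyl group near the far end of the triene. It argued that the hydrogen could be handed across there, and that the triene would stay conjugated through C9 all the way. The forecaster expected that the one-seven path would have the lower barrier, and it guessed a figure for the gap between the two barriers.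

Barriers are counted from the reactant at its lowest located minimum; unless something else is named they are given in electronic energy, in the gas phase, at ωB97M-V/def2-TZVP//B3LYP-D3(BJ)/def2-SVP. On the two paths side by side: the blind forecast that the one-seven hydrogen shift to EZ-alkenes path would have the lower barrier holds: the barrier in electronic energy above the reactant at its lowest located minimum at ωB97M-V/def2-TZVP//B3LYP-D3(BJ)/def2-SVP in the gas phase on the one-five hydrogen shift to E-alkene path, 40.4 kcal/mol, is higher than that on the one-seven hydrogen shift to EZ-alkenes path, 27.2 kcal/mol.

With both barriers now on the board, the one-seven hydrogen shift to EZ-alkenes path is favoured over the one-five hydrogen shift to E-alkene path, of the paths computed. We measure the distance between them: the barrier in electronic energy above the reactant at its lowest located minimum at ωB97M-V/def2-TZVP//B3LYP-D3(BJ)/def2-SVP in the gas phase of the one-seven hydrogen shift to EZ-alkenes path lies 13.2 kcal/mol below that of the one-five hydrogen shift to E-alkene path. The blind forecast of 8.0 kcal/mol for the gap by which the one-seven hydrogen shift to EZ-alkenes path would lie below the other, both barriers taken in electronic energy above the reactant at its lowest located minimum at ωB97M-V/def2-TZVP//B3LYP-D3(BJ)/def2-SVP in the gas phase, came out 5.2 kcal/mol too small.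

Now we go inside the two transition states, and we need a yardstick for that: bond orders are Wiberg bond orders in the IAO basis, at B3LYP-D3(BJ)/def2-SVP. Let us take the new bond to the terminal carbon: H8-C11 has covered 48% of the way to its product bond order at the transition state of the one-seven hydrogen shift to EZ-alkenes path. The bond that H8 leaves on this path is H8-C8, and at the transition state of the one-seven hydrogen shift to EZ-alkenes path, H8-C8 and H8-C11 are about equally far along. We turn to the other path and its new bond to C6: H8-C6 has covered 47% of the way to its product bond order at the transition state of the one-five hydrogen shift to E-alkene path. Here too we ask about H8-C8: at the transition state of the one-five hydrogen shift to E-alkene path, H8-C8 and H8-C6 are about equally far along.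

Where on each path does the saddle point lie? The transition state is central in both paths. We now set the two saddle points next to each other on the board. The two paths are about the same in the mean share of their change in bond order that the two forming and breaking bonds have made, the share of its change in bond order that H8-C8 has made and the synchronicity, all at the transition state.

What differs is what stands at the far end of each path, the two products. The reaction energy in electronic energy between the separate, relaxed molecules of the two sides at ωB97M-V/def2-TZVP//B3LYP-D3(BJ)/def2-SVP in the gas phase on the one-seven hydrogen shift to EZ-alkenes path, 0.0 kcal/mol, is lower than that on the one-five hydrogen shift to E-alkene path, 4.1 kcal/mol.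

One last pair of barriers goes on the board: the barrier in electronic energy above the reactant at its lowest located minimum at B3LYP-D3(BJ)/def2-SVP in the gas phase on the one-seven hydrogen shift to EZ-alkenes path, 20.8 kcal/mol, is lower than that on the one-five hydrogen shift to E-alkene path, 37.4 kcal/mol.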